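For the step `[c:1]1cc(cc(c1N(C(c1ccc2ccccc2c1O)=O)C[CH:5]=[CH2:8])N)Cl>>Nc1c2N(C[CH:5][CH2:8][c:1]2cc(Cl)c1)C(=O)c1c(c2ccccc2cc1)O`, how long are the changing bonds at the saddle point, what is the barrier, and where does the step end?

C1 is the radical carbon of the aryl ring. One ring neighbour of C1 bears the nitrogen, and the other bears hydrogen. The chlorine stands on the next ring carbon beyond that hydrogen-bearing one, and the amino group stands on the ring carbon at the other side of the nitrogen-bearing carbon. The nitrogen also carries the allyl group and a carbonyl group, which is attached to a naphthalene ring with a neighbouring hydroxy group. In the allyl group, C8 is the terminal methylene carbon and C5 is the inner alkene carbon. C1 and C8 are linked through the nitrogen-bearing ring carbon, the nitrogen, the methylene group on nitrogen and C5.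

As drawn, C8-C1 forms and nothing breaks. C8-C5 turns into a single bond, and C5 carries the radical in the product. As drawn, the step is a closure of a six-membered ring by an aryl radical onto an allyl group.

How long is the alkene bond in the reactant? The calculation yields C8-C5 at 1.32 Å at the path's reactant end. How far apart are the two reacting carbons at the saddle point, and what has become of the alkene bond there? The computed structure shows a C8-C1 separation of 2.34 Å at the transition state, along with C8-C5 measuring 1.35 Å in the transition structure. The ring-closed structure carries C8-C1 measuring 1.51 Å at the end of the path and C8-C5 measuring 1.49 Å at the product end of the path.

What remains is the energy of the step. Here barriers count from the minimum at the start of the path, in gas-phase electronic energy. The neural network potential OrbMol v2 produced both energies and geometries. The ring closure has a barrier of 4.2 kcal/mol. The step as drawn comes with a reaction energy of -39.4 kcal/mol, between the minima at either end. A single starting conformer underlies the barrier. The potential aims to copy ωB97M-V/def2-TZVPD.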